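Put yourself where the forecaster stood. You have the structures, the bonds that change, the level and the medium, and you have not a single number from the calculation. Here is the step as it was drawn: `C/[N+:5]([CH2-:8])=[CH:3]/[C:7](C)=O.c1ccc([C:1]#[CH:4])nc1>>C[N:5]1[CH2:8][CH:4]=[C:1](c2ccccn2)[C@H:3]1[C:7](C)=O`. The step drawn here, read from left to right, is a 1,3-dipolar cycloaddition of an azomethine ylide to an alkyne. Partner A is `[CH2-:8]/[N+:5](C)=[CH:3]\[C:7](C)=O`, which bears C3, N5, C7 and C8, and partner B is `[CH:4]#[C:1]c1ccccn1`, which bears C1 and C4.

What can you read off the drawing? Two bonds form, C3-C1 and C8-C4. C3 bears the carbonyl group and is double-bonded to N5, and C8 is the methylene end on that same nitrogen. C1 carries the pyridine ring, while C4 is the terminal alkyne carbon. The product carries a five-membered ring.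

What did the forecaster make of all that? It reasoned that the carbonyl group on C3 would pull electron density toward that end. The forecaster concluded that C8 would be the more nucleophilic end of partner A. It expected C8-C4 to be the shorter and more advanced of the two new bonds, and it expected C3-C1 to stay longer. How high should the climb be? The forecaster judged that a stabilized ylide and a moderately activated alkyne would meet over a moderate barrier. It thought that the s-cis shape would raise that barrier a little through repulsion with the alkyne and the pyridine ring. The forecaster pictured a central transition state.

Now let the calculation speak, and start with the height. The level is ωB97M-V/def2-TZVP//B3LYP-D3(BJ)/def2-SVP in the gas phase and the energies are given in electronic energy, unless something else is named; a barrier is counted from the complex of the two partners. For this step the calculation gives a barrier of 9.8 kcal/mol in electronic energy above the complex of the two partners at ωB97M-V/def2-TZVP//B3LYP-D3(BJ)/def2-SVP in the gas phase. The blind forecast of 13.5 kcal/mol for the barrier in electronic energy above the complex of the two partners at ωB97M-V/def2-TZVP//B3LYP-D3(BJ)/def2-SVP in the gas phase came out 3.7 kcal/mol too high. The path ends at the product, with a -65.3 kcal/mol reaction energy in electronic energy between the minima at the two ends of the path at ωB97M-V/def2-TZVP//B3LYP-D3(BJ)/def2-SVP in the gas phase.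

What does the climb spend on bending the two partners? The electronic distortion energy of partner A at B3LYP-D3(BJ)/def2-SVP in the gas phase, 7.6 kcal/mol, is larger than that of partner B, 6.4 kcal/mol. Against those costs stands an electronic interaction energy of -16.8 kcal/mol between the two distorted partners at the transition state at B3LYP-D3(BJ)/def2-SVP in the gas phase. And the frontier orbitals? The gap from the HOMO of partner A to the LUMO of partner B at B3LYP-D3(BJ)/def2-SVP, 3.8 eV, is smaller than the gap from the HOMO of partner B to the LUMO of partner A at B3LYP-D3(BJ)/def2-SVP, 5.6 eV.

Turn now to the geometry, one new bond at a time. In the optimised structure you find C3-C1 measuring 2.69 Å at the transition state. The forecast of 2.45 Å for C3-C1 came out 0.24 Å too short. On the other new bond you read C8-C4 measuring 2.21 Å. The forecast of 2.18 Å for C8-C4 came out 0.03 Å too short, which counts as a hit.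

Lengths now give way to bond orders and charges. Bond orders are Wiberg bond orders in the IAO basis and charges are IAO charges, at B3LYP-D3(BJ)/def2-SVP. Start with the charge between the partners: partner A has given up 0.14 e of charge at the transition state, and partner B has taken up 0.14 e of charge at the transition state. The two new bonds stand at C3-C1 with a bond order of 0.13 at the transition state and C8-C4 with a bond order of 0.32. How far is that on the way to the product? C3-C1 has covered 12% of the way to its product bond order, and C8-C4 has covered 30% of the way to its product bond order. The two forming bonds have made 21% of their change in bond order on average. So where on the path does the saddle point lie? The blind forecast that the transition state would be central does not hold: the saddle point is early.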